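`CC(=O)Oc1cc[c:9]([O:1]/[C:2](C)=[N:3]/C)cc1`

One bond has to be made, C9-N3, and one has to be broken, C9-O1, in the reaction as drawn: `CC(=O)Oc1cc[c:9]([O:1]/[C:2](C)=[N:3]/C)cc1>>CC(=O)Oc1cc[c:9]([N:3](C)[C:2](C)=[O:1])cc1`. As drawn, from left to right, this step is a Chapman rearrangement. The reactant, `C/[N:3]=[C:2](\C)[O:1][c:9]1ccc(OC(C)=O)cc1`, is an aryl imidate. Its benzene ring carries two groups in para relation. At C9 stands O1, and the ring carbon opposite C9 carries the acetoxy group, an ester oxygen joined to an acetyl carbonyl. That acetoxy group has no atom among the labelled ones, and it stands unchanged on both sides of the arrow. O1 is the bridge of the reactant: it is singly bonded to C9 on one side and to C2 on the other. C2 carries a methyl group and is joined to N3 by a double bond. N3 carries a methyl group of its own, and beyond that group and C2 it bears no substituent. C9 has two unlabelled ring carbons as neighbours, and these stay in place on both sides of the arrow. Between the two sides the ring changes its point of attachment from O1 to N3, and C9 is the only ring atom whose partner changes. O1-C2 rises to a double bond, and C2-N3 drops to a single bond. The product, `CC(=O)Oc1cc[c:9]([N:3](C)[C:2](C)=[O:1])cc1`, is a tertiary amide: N3 now bears the ring, its methyl group and C2, and C2 bears O1 as a carbonyl oxygen beside its methyl group. Electronic energies in the gas phase, barriers from the reactant at its lowest located minimum; both levels on geometries from B3LYP-D3(BJ)/def2-SVP. 41.1 kcal/mol at B3LYP/def2-SVP, 40.9 kcal/mol at B3LYP-D3(BJ)/def2-SVP: this step's barrier moves by -0.2 kcal/mol between the two. That move has a median of -0.3 kcal/mol in its class (117 steps computed alike) and runs from -1.6 kcal/mol to +0.2 kcal/mol in eight of ten: this step lies inside that span. The class's median move, -0.3 kcal/mol, is small: what counts on a next step of this class computed alike is the allowance: the barrier at B3LYP/def2-SVP with the median added came within 1.3 kcal/mol of the barrier at B3LYP-D3(BJ)/def2-SVP in eight of ten or more of these steps. On this step itself 41.1 kcal/mol with the median added gives 40.8 kcal/mol, 0.1 kcal/mol from the 40.9 kcal/mol at B3LYP-D3(BJ)/def2-SVP: within that allowance; taken as it is, the barrier at B3LYP/def2-SVP misses that at B3LYP-D3(BJ)/def2-SVP by 0.2 kcal/mol; this step is itself among the 117 steps counted.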